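`CO[C:10]1=[CH:9][C@@H:2]2[C:4](=O)[O:3][C@H:11]1[C:1](SC)=[C:6]2C`

What does exchanging the methoxy group on C10 for a trifluoromethyl group do to the barrier for losing carbon dioxide from a bridged lactone? Both reactants carry a methylthio group on C1 and a methyl group on C6, and they differ on C10 alone. The methoxy member reacts as `CO[C:10]1=[CH:9][C@@H:2]2[C:4](=O)[O:3][C@H:11]1[C:1](SC)=[C:6]2C>>CO[c:10]1[cH:9][cH:2][c:6](C)[c:1](SC)[cH:11]1.O=[C:4]=[O:3]`. The trifluoromethyl member starts from `CS[C:1]1=[C:6](C)[C@H:2]2[CH:9]=[C:10](C(F)(F)F)[C@@H:11]1[O:3][C:4]2=O`. In both, a bridge of C4 and O3 joins C2 to C11. C2-C4 and C11-O3 break, carbon dioxide leaves with C4 and O3, and the carbons C1, C2, C6, C9, C10 and C11 remain as a benzene ring. C10 is double-bonded to C9 and bonded to C11. Neither breaking bond ends on C10: the varied group stands next to a reacting atom, C11, which loses O3.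

From these structures the forecaster expected positive character to develop on C11 as O3 departs. The forecaster reasoned that the methoxy group would cushion that charge through C10, but was probably mistaken, since a methoxy group on C10 donates to C9 rather than to C11. It reasoned that the trifluoromethyl group would do the opposite and withdraw electron density from C10 and C11. The forecaster concluded that the methoxy member should have the lower barrier, and it guessed a figure for the gap.

Energies are given in electronic energy at ωB97M-V/def2-TZVP//B3LYP-D3(BJ)/def2-SVP in the gas phase, unless something else is named, and a barrier is counted from the reactant at its lowest located minimum. The blind forecast that the methoxy member would have the lower barrier does not hold: the barrier in electronic energy above the reactant at its lowest located minimum at ωB97M-V/def2-TZVP//B3LYP-D3(BJ)/def2-SVP in the gas phase for the trifluoromethyl member, 20.7 kcal/mol, is lower than that for the methoxy member, 23.0 kcal/mol. On the size of the gap between the members, the blind forecast of 2.5 kcal/mol for the gap by which the methoxy member would lie below the other, both barriers taken in electronic energy above the reactant at its lowest located minimum at ωB97M-V/def2-TZVP//B3LYP-D3(BJ)/def2-SVP in the gas phase, came out 4.8 kcal/mol too large. Set side by side, the barrier in electronic energy above the reactant at its lowest located minimum at ωB97M-V/def2-TZVP//B3LYP-D3(BJ)/def2-SVP in the gas phase of the methoxy member lies 2.3 kcal/mol above that of the trifluoromethyl member.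

Now the two breaking bonds, C11-O3 on the atom beside C10 and C2-C4 at the other end of the bridge. By bond order is meant the Wiberg bond order in the IAO basis, by charge the IAO charge, at B3LYP-D3(BJ)/def2-SVP. C11-O3 is further along than C2-C4 at the transition state of the trifluoromethyl member, and at the transition state of the methoxy member, C2-C4 is less advanced than C11-O3. Comparing the pair, the two members are about the same in the share of its change in bond order that C2-C4 has made, the share of its change in bond order that C11-O3 has made, the charge on C2, the charge on C11, the charge on O3 and the charge on C4, all at the transition state.

At the end of the step, the reaction energy in electronic energy between the separate, relaxed molecules of the two sides at ωB97M-V/def2-TZVP//B3LYP-D3(BJ)/def2-SVP in the gas phase for the methoxy member, -38.9 kcal/mol, is higher than that for the trifluoromethyl member, -42.1 kcal/mol. Finally, the barrier in electronic energy above the reactant at its lowest located minimum at B3LYP-D3(BJ)/def2-SVP in the gas phase for the trifluoromethyl member, 16.5 kcal/mol, is lower than that for the methoxy member, 18.0 kcal/mol.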